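In `C[S:7][O:6][CH2:9][C:4]#[C:2]c1ccccc1Cl>>C[S@@:7](=[O:6])[C:2](c1ccccc1Cl)=[C:4]=[CH2:9]`, C2-S7 has to be made and C9-O6 has to be broken: what else changes in this step, and how far does its barrier move between two kinds of calculation?

The step drawn here, read from left to right, is a [2,3]-sigmatropic rearrangement of a propargylic sulfenate to an allenyl sulfoxide.

Let us go through it slowly, beginning with those two bonds. C2-S7 is the new bond, and it joins two atoms that stand four bonds apart in the reactant. C9-O6 is the bond that is lost, and it is the link between the oxygen and the carbon chain.

Now look at the reactant, `C[S:7][O:6][CH2:9][C:4]#[C:2]c1ccccc1Cl`. S7 is a divalent sulfur that bears a methyl group and a single bond to O6. O6 is bound to C9, a methylene carbon with two hydrogens. C9 is bound to C4, and C4 is joined to C2 by a triple bond. C2 carries a benzene ring, and that ring has a chlorine on the carbon neighbouring the one bound to C2.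

S7, O6, C9, C4 and C2 are the reacting atoms, and at the saddle point they form a ring of five atoms. Three further bonds change as drawn. C4-C9 rises to a double bond, O6-S7 rises to a double bond, and C2-C4 drops from a triple to a double bond.

In the product, `[CH2:9]=[C:4]=[C:2](c1ccccc1Cl)[S@@:7](C)=[O:6]`, S7 bears the methyl group, O6 and C2, and it is drawn with a defined configuration. C2 keeps the chlorinated benzene ring, and C9 is now the methylene end of the allene.

Geometries from B3LYP-D3(BJ)/def2-SVP; on them electronic energies in the gas phase, barriers from the reactant at its lowest located minimum.

Between B3LYP-D3(BJ)/def2-SVP and ωB97M-V/def2-TZVP this step's barrier moves by +1.1 kcal/mol: from 22.7 kcal/mol to 23.8 kcal/mol.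

The class's own record, 65 steps computed alike: a median move of +1.4 kcal/mol, eight of ten from 0.0 kcal/mol to +2.8 kcal/mol: this step lies inside that span.

The barrier at B3LYP-D3(BJ)/def2-SVP with the class's median added came within 1.4 kcal/mol of the barrier at ωB97M-V/def2-TZVP in eight of ten or more of these steps: allow for as much on a next step of the class.

This step's own sum, 24.1 kcal/mol, misses its barrier at ωB97M-V/def2-TZVP by 0.3 kcal/mol: within the allowance; with nothing added the two barriers lie 1.1 kcal/mol apart; this step is itself among the 65 steps counted.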